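Problem. The reaction is `C[O:2][CH:6](O)[C:8](=O)[CH2:5]O>>O=[C:8]=[CH:6]O.C[O:2][CH2:5]O`, one molecule giving two. How high is the barrier, and where does the transition state stand between the two sides? Energies are given in electronic energy at B3LYP-D3/TZVP in the gas phase, unless something else is named, and a barrier is counted from the reactant as the data set optimised it on its own. The energies are the RGD1 data set's own, at B3LYP-D3/TZVP; the set assigned the saddle point to this reaction with a trained classifier and reports no path followed from it at a DFT level; bond orders and charges are ours, at B3LYP-D3(BJ)/def2-SVP on the data set's geometries.

Solution. Read the reactant as drawn. C8 is the ketone carbon. On one side it holds C6, which bears a hydroxyl group and the methoxy oxygen O2. On the other side it holds C5, a methylene carbon with its own hydroxyl group. In the products, C8 and C6 make up a hydroxy-substituted ketene, while C5 sits on O2 in the other fragment.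

Comparing the two drawings gives the list of bonds. C5-C8 breaks. C6-O2 breaks. C5-O2 forms. C6-C8 rises to a double bond. The four reacting atoms are C5, C8, C6 and O2, and they close a ring of four atoms at the transition state. In effect the methoxy oxygen and the methylene carbon trade their partners for each other.

What do the three distances look like at the saddle point? The calculation gives 2.12 Å for C5-O2 and 2.35 Å for C5-C8 and 2.04 Å for C6-O2 at the transition state.

How far has each bond come? Here charges are IAO charges and bond orders are Wiberg bond orders in the IAO basis, at B3LYP-D3(BJ)/def2-SVP on the data set's geometries. For the two breaking bonds, C5-C8 has made 71% of its change in bond order at the transition state, and C6-O2 has made 65% of its change in bond order. For the forming bond, C5-O2 has made 38% of its change in bond order. Set against the breaking bonds, at the transition state, C5-O2 is less advanced than C5-C8, and C6-O2 is further along than C5-O2 at the transition state. The ketene bond shows a bond order of 1.36 for C6-C8 at the transition state.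

Where does the oxygen stand in charge while it sits between its two carbons? The calculation gives O2 with a charge of -0.52 e, next to C5 with a charge of 0.05 e and C6 with a charge of 0.10 e.

What kind of transition state is this overall? By the calculation, on average the three forming and breaking bonds stand at 58% of their change in bond order, and the saddle point is central.

How high is the climb? The calculation gives a barrier of 118.4 kcal/mol in electronic energy at B3LYP-D3/TZVP in the gas phase (above the reactant as the data set optimised it on its own).

What does the product side cost? The calculation gives a reaction energy of 42.7 kcal/mol in electronic energy at B3LYP-D3/TZVP in the gas phase (between the molecules of the two sides, each as the data set optimised it on its own).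

And the way back, from the ketene and the ether fragment? For that direction the calculation gives a 75.7 kcal/mol reverse barrier in electronic energy at B3LYP-D3/TZVP in the gas phase (above the separate products, each as the data set optimised it on its own).

Answer: a barrier of 118.4 kcal/mol in electronic energy at B3LYP-D3/TZVP in the gas phase (above the reactant as the data set optimised it on its own); a central transition state.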